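`C[C:5](C)(/[CH:9]=[CH:6]/c1ccc(Br)cc1)[S:3][C:8]#[N:1]`

Two methyl groups and a sulfur sit on C5, and a para-bromophenyl ring sits on C6, in this reaction: `C[C:5](C)(/[CH:9]=[CH:6]/c1ccc(Br)cc1)[S:3][C:8]#[N:1]>>C[C:5](C)=[CH:9][C@H:6](c1ccc(Br)cc1)[N:1]=[C:8]=[S:3]`. S3 carries the cyano group, with C8 joined to N1 by a triple bond. C9 lies between C5 and C6 and is double-bonded to C6.

The step drawn here, read from left to right, is a [3,3]-sigmatropic rearrangement of an allylic cyanate or thiocyanate to an isocyanate or isothiocyanate.

As drawn, N1-C6 forms and S3-C5 breaks. C9-C6 drops to a single bond, C8-N1 drops to a double bond, C5-C9 rises to a double bond, and C8-S3 rises to a double bond. The reacting atoms form a ring of six atoms at the transition state.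

From these structures one would expect no intermediate. The forecaster pictured one cyclic transition state with the sulfur-cyano unit swinging across the allylic carbons, so the step should run in one stage. The forecaster reasoned that a tertiary C5 would make S3-C5 relatively weak. It reasoned that positive charge building at C5 would be well stabilized. The forecaster also thought that C6 would lose its conjugation with the ring on turning toward the product, so N1-C6 bonding should lag. S3-C5 should therefore stretch appreciably first, and N1-C6 should close later. The transition state should then sit about midway overall, with the breaking bond advanced and the forming bond still long. The forecaster expected the tertiary allylic carbon and the aryl-conjugated alkene to give a barrier lower than in a plain secondary case.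

In the calculation, energies are given in electronic energy at B3LYP-D3(BJ)/def2-SVP in the gas phase and a barrier is counted from the minimum at the reactant end of the path, unless something else is named. Likewise, by bond order is meant the Wiberg bond order in the IAO basis, by charge the IAO charge.

Look at N1-C6 and S3-C5: at 50% of the stretch of the path in which the bonds change, the electronic energy at B3LYP-D3(BJ)/def2-SVP in the gas phase is 13.1 kcal/mol above the minimum at the reactant end of the path, with N1-C6 at 2.41 Å (bond order 0.15), S3-C5 at 2.84 Å (0.22).

Where does the transition state lie? The transition state is reached at 65% of the stretch of the path in which the bonds change.

The blind forecast that the transition state would be central holds: early or late is judged here by the bond orders: on average the two forming and breaking bonds have come 57% of their way at the transition state (early under 40%, late over 60%), which makes it central; the place on the way, in per cent of the stretch, is a second measure.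

The height of that saddle point comes out as a 22.9 kcal/mol barrier at ωB97M-V/def2-TZVP//B3LYP-D3(BJ)/def2-SVP in the gas phase, in electronic energy, above the minimum at the reactant end of the path. The path's own figure is a 13.8 kcal/mol barrier at B3LYP-D3(BJ)/def2-SVP in the gas phase, in electronic energy, above the minimum at the reactant end of the path.

The blind forecast of 24.0 kcal/mol for the barrier in electronic energy above the minimum at the reactant end of the path at B3LYP-D3(BJ)/def2-SVP in the gas phase proved 10.2 kcal/mol too high.

And do S3-C5 and N1-C6 change together or one after the other? The blind forecast that S3-C5 would change before N1-C6 along the path holds: along the path S3-C5 changes before N1-C6.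

In numbers, S3-C5 has made half of its change by 28% of the stretch of the path in which the bonds change, and N1-C6 has made half of its change by 77% of that stretch.

S3-C5 is further along than N1-C6 at the transition state.

On the shape of the whole path, the blind forecast that the path would run in one stage holds: the path runs in one stage.

Once more, look at N1-C6 and S3-C5: at 98% of the stretch of the path in which the bonds change, the electronic energy at B3LYP-D3(BJ)/def2-SVP in the gas phase is 2.6 kcal/mol above the minimum at the reactant end of the path, with N1-C6 at 1.52 Å (bond order 0.86), S3-C5 at 3.25 Å (0.01).

From the point at 98% of that stretch the energy has 10.2 kcal/mol yet to fall to the minimum at the product end of the path.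

The step as a whole comes out with a reaction energy of -7.6 kcal/mol at B3LYP-D3(BJ)/def2-SVP in the gas phase, in electronic energy, between the minima at the two ends of the path. On the same geometries the more reliable ωB97M-V/def2-TZVP gives this step a reaction energy of -1.7 kcal/mol.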